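`CC(C)(c1cccnc1)[C:3]#[CH:4].C[S:1][OH:8]>>CC(C)(c1cccnc1)/[CH:3]=[CH:4]/[S@@:1](C)=[O:8]`

`CCC(=O)C(C)(C)[C:3]#[CH:4].C[S:1][OH:8]>>CCC(=O)C(C)(C)/[CH:3]=[CH:4]/[S@:1](C)=[O:8]`

The pair shown is made of two reactions of a single class: from left to right as drawn, a syn addition of a sulfenic acid to an alkyne over five centres, giving the vinyl sulfoxide each time.

Same in both: the left-hand side pairs the sulfenic acid, where S1 carries a methyl group and is bonded to O8, and O8 to H8, with a terminal alkyne, where C3 is triple-bonded to C4 and C4 carries the terminal hydrogen. In the 3-pyridyl member and the propanoyl member alike, C3 is bonded to a carbon bearing two methyl groups. The right-hand side is one molecule each time, the vinyl sulfoxide. Two bonds form and one breaks, identically in both members: C3-H8 forms, C4-S1 forms, and O8-H8 breaks. C3-C4 is drawn double on the right-hand side, and the sulfur-oxygen bond, single on the left, is drawn double on the right. The one changed group is the third substituent on the carbon bearing the two methyl groups. The 3-pyridyl member has a 3-pyridyl ring there, attached through a ring carbon; the propanoyl member has a propanoyl group, attached through its carbonyl carbon. On both sides of both reactions, that carbon stands between the changed group and C3, so the group is one atom removed from C3.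

Only the kind of energy changes; level and medium stay B3LYP-D3(BJ)/def2-SVP and the gas phase; reactants and products keep the structures optimised at B3LYP-D3(BJ)/def2-SVP, where their harmonic frequencies are computed as well; which member has the lower, that is the more negative, reaction energy is said only for differences above 1.0 kcal/mol; right-hand side less left-hand side, taken between the separate, relaxed molecules of the two sides: that is either member's reaction energy; each free energy is that of ideal gases at 1 atm and 298.15 K; a product that is one molecule has less free motion than the two reactants had, and only the free energy counts that loss of entropy.

Taken in electronic energy, the reaction energy is -26.6 kcal/mol in the 3-pyridyl member's case and -25.5 kcal/mol in the propanoyl member's; the 3-pyridyl member's reaction energy is the lower of the two, by 1.1 kcal/mol.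

The 3-pyridyl member's reaction energy in free energy amounts to -10.9 kcal/mol, the propanoyl member's to -10.6 kcal/mol: a difference of 0.3 kcal/mol, too close to call.

The difference, the propanoyl member's reaction energy less the 3-pyridyl member's, is itself a reaction energy: that of a formal exchange, the propanoyl member's reaction run forwards and the 3-pyridyl member's run backwards.

On going from electronic energy to free energy the reaction energy of the 3-pyridyl member shifts by +15.7 kcal/mol, the one of the propanoyl member by +14.9 kcal/mol; the difference reads +1.1 kcal/mol in electronic energy and +0.3 kcal/mol in free energy and so changes by 0.8 kcal/mol.

Within the class (217 counted pairs from 172 reactions), by size, reaction energies shift by 14.9 kcal/mol in the median and differences change by 0.4 kcal/mol; eight in ten differences change by no more than 0.8 kcal/mol; 144 pairs can be ranked in electronic energy, and in free energy the ranking is unchanged in 135, reversed in none and lost, as too close, in 9; that count includes this pair.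

On a further pair from this class, no correction is applied: the difference in electronic energy is taken over in free energy, and eight times out of ten that misses by 0.8 kcal/mol or less; in 135 of the 144 ranked pairs the lower member stays the same; single reaction energies are shifted at least twice as much, 14.9 kcal/mol against 0.4 kcal/mol in the median; the counts compare one setting with the other and give no verdict on the harmonic treatment.

Carried over unchanged, this pair's difference would be off by 0.8 kcal/mol, within the 0.8 kcal/mol allowed; the ranking that can be given in electronic energy, with the 3-pyridyl member lower, is too close to call in free energy.

How often such an estimate holds was counted on some computed cases of the class; for further cases it may hold less often.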